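`c1cncc([C:7]#[N+:9][N-:6][C:3]2=[C:8]([CH3:2])CCC2)c1`

Notes on this one, starting from the drawing: C7 carries a pyridine ring, attached through the ring carbon meta to the ring nitrogen, and C8, a ring carbon of a cyclopentene, carries the methyl group C2. The step as drawn: `c1cncc([C:7]#[N+:9][N-:6][C:3]2=[C:8]([CH3:2])CCC2)c1>>c1cncc(/[CH:7]=[N:9]/[N:6]=[C:3]2/CCC[C:8]2=[CH2:2])c1`. As drawn, from left to right, this step is a [1,6] shift of hydrogen from a methyl group, cis to the dipole on the far carbon of the vinyl group, to the nitrile carbon of an N-vinyl nitrile imine, giving an azine. This shift is one of two rival steps of this nitrile imine, and this calculation does not show it to beat the other, ring closure to a 4H-pyrazole.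

Reactant first. It's the nitrile imine: C7 is triple-bonded to N9, N9 has the formal plus charge, N6 has the formal minus charge, and N6 is singly bonded to C3. C3 and C8 are the two ends of the ring double bond. C2 holds three hydrogens, one of them H2, and C7 holds none; its only partners are the pyridine ring and N9. Counting along the chain from C2 through C8, C3, N6 and N9 to C7 gives six atoms.

Now the product, the azine, which has no formal charges. H2-C7 is the new bond and H2-C2 is gone: H2 passes from C2 to C7. In the product C7 has three partners: the pyridine ring, the former H2 and N9. N9-C7 is drawn triple on the reactant side and double on the product side. C3-N6 rises to a double bond. C8-C3 drops to a single bond, and the ring is now a cyclopentane. C2-C8 rises to a double bond, and C2 is a methylene end with two hydrogens.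

Both levels are run on one set of geometries, from B3LYP-D3(BJ)/def2-SVP; each reaction energy is taken between the reactant and the product, each at its lowest located minimum; all energies are electronic energies in the gas phase. This step's reaction energy is -21.4 kcal/mol at B3LYP-D3(BJ)/def2-SVP and -29.3 kcal/mol at ωB97M-V/def2-TZVP; that is a shift of -7.9 kcal/mol. In this class, with 99 steps counted, the same change of level shifts the reaction energy by -7.2 kcal/mol in the median, by -8.6 kcal/mol to -5.9 kcal/mol in eight of ten; this step, one of those counted, lies inside that span. As to a further step of the class, the class's rule gives that step's reaction energy at ωB97M-V/def2-TZVP as the one at B3LYP-D3(BJ)/def2-SVP less 7.2 kcal/mol; 1.4 kcal/mol is the margin, that span's farthest reach from its median; the margin tells how well the one level can stand in for the other in this class, not how accurate either is. Worked on this step, -21.4 kcal/mol less 7.2 kcal/mol makes -28.6 kcal/mol, where ωB97M-V/def2-TZVP gives -29.3 kcal/mol, 0.7 kcal/mol away, inside the margin; taken over unchanged, the value at B3LYP-D3(BJ)/def2-SVP would lie 7.9 kcal/mol from the one at ωB97M-V/def2-TZVP.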